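Which bonds have to be made and broken in `CCc1ccc[c:6]([O:3][C:9](SC)=[S:4])c1>>CCc1ccc[c:6]([S:4][C:9](SC)=[O:3])c1`? The step drawn here, read from left to right, is a 1,3 shift of an aryl group from oxygen to sulfur in O-aryl thiono compounds. C6-S4 is the new bond, and C6-O3 is lost. What is the molecule on the left? It is a benzene ring with two substituents: an ethyl group and, meta to it at C6, the oxygen O3. O3 links C6 to C9. C9 is a thiocarbonyl carbon, with a double bond to S4 and a single bond to another sulfur, which carries a methyl group. S4 has C9 as its sole partner here. And the molecule on the right? The ring has S4 at C6, S4 links C6 to C9, and C9 is a carbonyl carbon with a double bond to O3 and a single bond to the methyl-bearing sulfur. O3 has C9 as its sole partner there. What happens between C9 and its two partners? O3-C9 rises to a double bond, and C9-S4 drops to a single bond. What sits at C6? You see a ring carbon whose two ring neighbours each carry a hydrogen, and C6 passes from O3 to S4. Reaction energies are differences between the reactant and the product, each at its lowest located minimum; all energies are electronic energies in the gas phase; the geometries come from B3LYP-D3(BJ)/def2-SVP and stay the same at both levels. This step's reaction energy reads -13.1 kcal/mol at B3LYP-D3(BJ)/def2-SVP and -14.2 kcal/mol at ωB97M-V/def2-TZVP: a shift of -1.1 kcal/mol. Within the class, over 253 counted steps, the shift has its median at -1.4 kcal/mol; -1.9 kcal/mol to -1.0 kcal/mol holds eight of ten; this step is among those counted and lies inside that span. With a further step of this class in hand, the class's rule gives that step's reaction energy at ωB97M-V/def2-TZVP as the one at B3LYP-D3(BJ)/def2-SVP less 1.4 kcal/mol; 0.5 kcal/mol is the margin, as far as that span reaches from the median; that margin is on the change of level alone. Worked on this step, -13.1 kcal/mol less 1.4 kcal/mol makes -14.5 kcal/mol; at ωB97M-V/def2-TZVP the calculation gives -14.2 kcal/mol, a gap of 0.3 kcal/mol, inside the margin; the rule aside, 1.1 kcal/mol separates the value at B3LYP-D3(BJ)/def2-SVP from the value at ωB97M-V/def2-TZVP.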